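`CO/[CH:2]=[CH:5]/[CH:6]=[CH2:9].C[C:4](c1ccco1)=[S:1]>>CO[C@H:2]1[CH:5]=[CH:6][CH2:9][S:1][C@:4]1(C)c1ccco1`

`CC(=O)O/[CH:2]=[CH:5]/[CH:6]=[CH2:9].C[C:4](c1ccco1)=[S:1]>>CC(=O)O[C@@H:2]1[CH:5]=[CH:6][CH2:9][S:1][C@@:4]1(C)c1ccco1`

Read from left to right, both reactions drawn here are of one class: each is a hetero-Diels-Alder reaction of a diene with a thiocarbonyl compound.

The methoxy member and the acetoxy member share one partner, the thioketone `C[C:4](=[S:1])c1ccco1`. Its thiocarbonyl carbon C4 bears a methyl group and a furan ring, attached through the ring carbon next to the furan oxygen, and S1 is the other end of the carbon-sulfur double bond. The two members also share the carbon chain of the diene, C2, C5, C6 and C9, with double bonds at C2-C5 and C6-C9 and a methylene end at C9.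

In both members two bonds form, C2-C4 and C9-S1, and these link the ends of the diene to the ends of the thiocarbonyl unit. No single bond of either reactant breaks. C4-S1 drops to a single bond, C2-C5 drops to a single bond, C6-C9 drops to a single bond, and C5-C6 rises to a double bond.

The one group that is changed stands on C2: a methoxy group in the methoxy member, an acetoxy group in the acetoxy member. In each, an oxygen atom joins the group to C2, an atom of the new bond C2-C4.

Each product is a ring of six atoms, C2, C5, C6, C9, S1 and C4, with sulfur as its one heteroatom and its double bond at C5-C6. C4 carries the methyl group and the furan ring, and C2 carries a hydrogen and the changed group. The methoxy member gives `CO[C@H]1C=CCS[C@]1(C)c1ccco1`, the acetoxy member `CC(=O)O[C@@H]1C=CCS[C@@]1(C)c1ccco1`.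

Gaps of 1.0 kcal/mol or less are left uncalled; both levels use one set of geometries, optimised at B3LYP-D3(BJ)/def2-SVP; the kind of energy and the medium stay the same throughout: electronic energy, in the gas phase; for either member a barrier is the height above the separated molecules. The members are compared by their exo transition states, and the endo ones are left out.

For the methoxy member the barrier at B3LYP-D3(BJ)/def2-SVP is 7.2 kcal/mol, for the acetoxy member it is 4.0 kcal/mol; the acetoxy member's is the lower by 3.2 kcal/mol.

The methoxy member's barrier stands at 10.5 kcal/mol and the acetoxy member's at 8.5 kcal/mol at B3LYP-D3(BJ)/def2-TZVP: the acetoxy member has the lower barrier, by 2.0 kcal/mol.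

With the change of level the methoxy member's barrier moves by +3.3 kcal/mol and the acetoxy member's by +4.5 kcal/mol; the acetoxy member's barrier less the methoxy member's makes a gap of -3.2 kcal/mol before the change and of -2.0 kcal/mol after, a move of 1.2 kcal/mol.

Among 80 counted pairs that 107 reactions of the class form, the median size of a barrier's move is 3.5 kcal/mol, that of a gap's move 0.2 kcal/mol; 0.5 kcal/mol or less is the move of eight gaps in ten; taken over the 57 pairs whose gap is called at B3LYP-D3(BJ)/def2-SVP: the same order at B3LYP-D3(BJ)/def2-TZVP in 56, the other order in none, too close to call in 1; this pair is one of those counted.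

For a further pair of this class, the gap at B3LYP-D3(BJ)/def2-TZVP is usually found within 0.5 kcal/mol of the gap at B3LYP-D3(BJ)/def2-SVP; against a gap's 0.2 kcal/mol, a barrier's own median move is 3.5 kcal/mol: twice as much or more; these numbers are on the change of level alone, not on how true either level is.

With 1.2 kcal/mol, the move of this pair's gap lies beyond the allowance of 0.5 kcal/mol; the acetoxy member has the lower barrier at B3LYP-D3(BJ)/def2-SVP and at B3LYP-D3(BJ)/def2-TZVP alike: the order holds.

How often such an estimate holds was counted on some computed cases of the class; for further cases it may hold less often.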